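The (trimethylsilyl)methyl member: `C[Si](C)(C)C/[C:1](=[CH:5]/[CH:2]=[CH2:4])[CH:7]=[CH2:3]>>C[Si](C)(C)C[C:1]1=[CH:7][CH2:3][CH2:4][CH:2]=[CH:5]1`

The 4-acetylphenyl member: `CC(=O)c1ccc(/[C:1](=[CH:5]/[CH:2]=[CH2:4])[CH:7]=[CH2:3])cc1>>CC(=O)c1ccc([C:1]2=[CH:7][CH2:3][CH2:4][CH:2]=[CH:5]2)cc1`

Taken from left to right as drawn, each of the two reactions is a 6 pi electrocyclic ring closure.

Same in both members: the six carbons C4, C2, C5, C1, C7 and C3, and the way their bonds are drawn on each side. On the left-hand side these carbons make an open chain in the order just given, with double bonds at C4-C2, C5-C1 and C7-C3 and single bonds at C2-C5 and C1-C7. C4 and C3 are the two methylene ends of that chain. The right-hand side of each reaction is a six-membered carbon ring with its substituent.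

The ring comes from one new bond: C4-C3 forms. C2-C5 rises to a double bond. C1-C7 rises to a double bond. C4-C2 drops to a single bond. C5-C1 drops to a single bond. C7-C3 drops to a single bond.

The one group that is changed sits on C1, on both sides of each reaction, so it stands directly on an atom whose bonds change. In the (trimethylsilyl)methyl member, C1 carries a methylene carbon, which carries a silicon atom with three methyl groups; the silicon atom is two bonds from C1. In the 4-acetylphenyl member, C1 carries a phenyl ring with an acetyl group at the para position; the acetyl carbon attached to that ring is five bonds from C1.

Reaction energies are ranked with their signs, the more negative being the lower, and not ranked at 1.0 kcal/mol or less apart; gas phase and electronic energy are common to the four reaction energies; the structures of reactants and products were optimised once, at B3LYP-D3(BJ)/def2-SVP, and both levels use them; either member's reaction energy is a difference between the reactant and the product, each at its lowest located minimum: right-hand side less left-hand side.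

The (trimethylsilyl)methyl member has a reaction energy of -16.7 kcal/mol at B3LYP/def2-SVP, the 4-acetylphenyl member one of -18.1 kcal/mol: the 4-acetylphenyl member is lower in reaction energy by 1.4 kcal/mol.

The (trimethylsilyl)methyl member's reaction energy at B3LYP-D3(BJ)/def2-SVP amounts to -17.4 kcal/mol, the 4-acetylphenyl member's to -18.8 kcal/mol; the 4-acetylphenyl member's reaction energy is the lower of the two, by 1.4 kcal/mol.

Run the 4-acetylphenyl member's reaction forwards and the (trimethylsilyl)methyl member's backwards, on paper: the energy of that exchange is the 4-acetylphenyl member's reaction energy less the (trimethylsilyl)methyl member's.

On going from B3LYP/def2-SVP to B3LYP-D3(BJ)/def2-SVP the reaction energy of the (trimethylsilyl)methyl member shifts by -0.7 kcal/mol, the one of the 4-acetylphenyl member by -0.7 kcal/mol: the difference stays at -1.4 kcal/mol, the same to the tenth.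

Within the class (146 counted pairs from 97 reactions), the median shift of a reaction energy is 0.8 kcal/mol in size, the median change of a difference 0.3 kcal/mol; eight in ten differences change by 1.0 kcal/mol or less; 98 pairs can be ranked at B3LYP/def2-SVP, and at B3LYP-D3(BJ)/def2-SVP the ranking is unchanged in 95, reversed in none and lost, as too close, in 3; this pair is one of the pairs counted for the class.

Looking ahead to the next pair of this class, take the difference at B3LYP-D3(BJ)/def2-SVP to be its value at B3LYP/def2-SVP: within 1.0 kcal/mol of that value eight times out of ten; the lower member stays the lower in 95 of 98 pairs that can be ranked; single reaction energies are shifted at least twice as much, 0.8 kcal/mol against 0.3 kcal/mol in the median; agreement between the two settings is counted; the accuracy of either level is a separate matter.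

In this pair the difference is the same to the tenth at both settings, within the rule's 1.0 kcal/mol; the ranking is the same both times: the 4-acetylphenyl member lies lower at B3LYP/def2-SVP and at B3LYP-D3(BJ)/def2-SVP.

How often such an estimate holds was counted on some computed cases of the class; for further cases it may hold less often.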